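The bonds I have to make in `CC(=O)/[CH:9]=[N+:8](/C)[O-:3].CCC[CH:1]=[CH2:5]>>CCC[C@H:1]1[O:3][N:8](C)[C@@H:9](C(C)=O)[CH2:5]1` are C9-C5 and O3-C1. On the drawing, the C9-N8 double bond drops to a single bond and the C5-C1 double bond drops to a single bond. The acetyl group stays on C9, the methyl group on N8 and the propyl chain on C1. The product `CCC[C@@H:1]1[CH2:5][C@H:9](C(C)=O)[N:8](C)[O:3]1` has a ring of five atoms: O3, N8, C9, C5 and C1. As drawn, from left to right, this step is a 1,3-dipolar cycloaddition of a nitrone to an alkene.

For anyone planning this reaction, the questions are plain. How high is the barrier, and what does the reaction energy come to? How far do those two numbers differ from one level of theory to the next?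

The saddle point and the minima on both sides were optimised at B3LYP-D3(BJ)/def2-SVP, and every other level named here is a single point on those geometries. At the saddle point the reacting atoms form a ring of five atoms; the calculation has it exo, and s-trans at the carbonyl group on C9.

Energies are given in electronic energy at B3LYP-D3(BJ)/def2-SVP in the gas phase and a barrier is counted from the separated molecules, unless something else is named. The calculation gives a barrier of 7.8 kcal/mol in electronic energy above the separated molecules at B3LYP-D3(BJ)/def2-SVP in the gas phase. The step also carries a reaction energy of -30.6 kcal/mol in electronic energy between the separate, relaxed molecules of the two sides at B3LYP-D3(BJ)/def2-SVP in the gas phase.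

Now keep the same functional and change the basis set. That single point brings a barrier of 7.6 kcal/mol in electronic energy above the separated molecules at B3LYP-D3(BJ)/6-31G(d)//B3LYP-D3(BJ)/def2-SVP in the gas phase. Beside it stands a reaction energy of -31.7 kcal/mol in electronic energy between the separate, relaxed molecules of the two sides at B3LYP-D3(BJ)/6-31G(d)//B3LYP-D3(BJ)/def2-SVP in the gas phase. In electronic energy in the gas phase, the change from B3LYP-D3(BJ)/def2-SVP to B3LYP-D3(BJ)/6-31G(d)//B3LYP-D3(BJ)/def2-SVP moves the barrier, counted from the separated molecules, by 0.2 kcal/mol: the two values count as about the same.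

Next comes another functional, with three basis sets in turn. The opening one has a barrier of 8.9 kcal/mol in electronic energy above the separated molecules at M06-2X/6-31G(d)//B3LYP-D3(BJ)/def2-SVP in the gas phase. Its companion figure is a reaction energy of -41.6 kcal/mol in electronic energy between the separate, relaxed molecules of the two sides at M06-2X/6-31G(d)//B3LYP-D3(BJ)/def2-SVP in the gas phase.

The second basis set in this series brings a barrier of 10.7 kcal/mol in electronic energy above the separated molecules at M06-2X/6-311+G(d,p)//B3LYP-D3(BJ)/def2-SVP in the gas phase. For the overall step it brings a reaction energy of -36.6 kcal/mol in electronic energy between the separate, relaxed molecules of the two sides at M06-2X/6-311+G(d,p)//B3LYP-D3(BJ)/def2-SVP in the gas phase. In electronic energy in the gas phase, the change from B3LYP-D3(BJ)/def2-SVP to M06-2X/6-311+G(d,p)//B3LYP-D3(BJ)/def2-SVP raises the barrier, counted from the separated molecules, by 2.9 kcal/mol.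

The third basis set gives a barrier of 12.9 kcal/mol in electronic energy above the separated molecules at M06-2X/def2-TZVP//B3LYP-D3(BJ)/def2-SVP in the gas phase. With it comes a reaction energy of -34.5 kcal/mol in electronic energy between the separate, relaxed molecules of the two sides at M06-2X/def2-TZVP//B3LYP-D3(BJ)/def2-SVP in the gas phase. In electronic energy in the gas phase, the change from B3LYP-D3(BJ)/def2-SVP to M06-2X/def2-TZVP//B3LYP-D3(BJ)/def2-SVP raises the barrier, counted from the separated molecules, by 5.1 kcal/mol.

One more functional remains on the list. It gives a barrier of 11.8 kcal/mol in electronic energy above the separated molecules at ωB97M-V/def2-TZVP//B3LYP-D3(BJ)/def2-SVP in the gas phase. For the overall step it has a reaction energy of -36.3 kcal/mol in electronic energy between the separate, relaxed molecules of the two sides at ωB97M-V/def2-TZVP//B3LYP-D3(BJ)/def2-SVP in the gas phase. In electronic energy in the gas phase, the change from B3LYP-D3(BJ)/def2-SVP to ωB97M-V/def2-TZVP//B3LYP-D3(BJ)/def2-SVP raises the barrier, counted from the separated molecules, by 4.0 kcal/mol.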